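Start with the step, `C#C[C@]12O[C@H]3OC[C@H]4C(=O)O[C@H](C[C@@]4(C)[C@@H]1[C:3]3=[O:2])[C@]2(C)O.[RuH2:5]<-1<-2(<-[P](CC[NH:1]1CC[P]2(C(C)C)C(C)C)(C(C)C)C(C)C)<-[C-]#[O+]>>C#C[C@]12O[C@H]3OC[C@H]4C(=O)O[C@H](C[C@@]4(C)[C@@H]1[C@@H:3]3[O-:2])[C@]2(C)O.[RuH+:5]<-1<-2(<-[P](C(C)C)(CC[NH:1]1CC[P]2(C(C)C)C(C)C)C(C)C)<-[C-]#[O+]`, and its bonds: as the drawing has it, C3-H5 forms, and Ru5-H5 breaks. As drawn, the step is a hydride transfer from ruthenium to a carbonyl carbon, which gives an ion pair. The two molecules make up one complex at the start. The origin of energies and geometries is OrbMol v2, which is a neural network potential. At the start Ru5 holds carbon monoxide and an amine pincer with two diisopropylphosphino arms. Besides those, Ru5 carries H5 and a further hydride. In the drawing an arrow marks a bond for which the ligand gives both electrons. On the organic partner, C3 is a ketone carbon bonded to O2, and one neighbour of C3 is an acetal carbon bearing ring oxygens.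

The forecaster saw the drawing, the kind of step, the method and a note on the starting form, and no number. The forecaster reasoned that the hydrides opposite each other weakened each other's bonds, and with the electron-rich phosphine arms and only one carbon monoxide acceptor it judged H5 strongly hydridic and ready to leave. It took the ketone at C3 as activated by the neighbouring acetal carbon and its electron-withdrawing oxygens, and it reasoned that the strained cage favoured the move from flat to tetrahedral carbon, at some steric cost on the one hindered face open to approach. It expected H1 to stay on N1 and hold the developing alkoxide in a strong hydrogen bond, easing the cost of separating charge in the gas phase, perhaps with help from the nearby hydroxyl group. Even so, it judged that an ion pair with an unsaturated cationic metal, and nothing around it to stabilise the charges, made the step modestly uphill. It reasoned that an uphill step put the saddle point somewhat late, a little above the ion pair, with C3-H5 well formed but still long and Ru5-H5 stretched.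

OrbMol v2 approximates ωB97M-V/def2-TZVPD, and a small network taught at this level on similar steps corrected the electronic energies. Zero-point energy is missing from the electronic energies, while a hydrogen moves in this step. The scale is gas-phase electronic energy, from the starting minimum. The computation finds a barrier that comes to 6.6 kcal/mol. One conformer and arrangement of the partners was followed, and a lower one is not ruled out. For the barrier the guess came to 11.0 kcal/mol, 4.4 kcal/mol too high. The end lies 2.6 kcal/mol below the start. That leaves a return barrier of 9.2 kcal/mol. The guess for end minus start, 6.0 kcal/mol, lay 8.6 kcal/mol too high.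

Now the geometry. C3-H5 is 1.80 Å at the top. The forecast of 1.55 Å for C3-H5 in the transition state came out 0.25 Å too short. At the top Ru5-H5 is 1.78 Å. For Ru5-H5 in the transition structure the forecast came to 1.85 Å, 0.07 Å too long. The angle Ru5-H5-C3 is 141° at the top. O2···H1 measures 1.94 Å at the top. At the top N1-H1 reads 1.02 Å. H1 stays on N1, and at the end it holds O2 in an ion pair, and its own move was not followed. The drawing omits it, but at the end H5 is still held by Ru5 as well. No bond lengths are given for the start and the end, as too few were checked.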